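Exam question: for the reaction `[CH3:9][OH:8].CC(C)(C)OC[C:6](C)=[O:1]>>[CH2:9]=[O:8].CC(C)(C)OC[C@H:6](C)[OH:1]`, follow the path from the reactant end to the product end, and state where the transition state lies, how high it stands and how the bonds change.

Answer. At the reactant end the two molecules stand as drawn. The alcohol `[CH3:9][OH:8]` has C9 carrying H9 and O8, and O8 carrying H8. The second molecule, `CC(C)(C)OC[C:6](C)=[O:1]`, holds the carbonyl group, with C6 double-bonded to O1; C6 also carries a methyl group and a methylene group, and that methylene group leads through an ether oxygen to a tert-butyl group. As drawn, from left to right, this step is an uncatalysed transfer of two hydrogens from an alcohol to a carbonyl group.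

Reading the two sides of the drawing gives the bonds that change. H9 leaves C9 for C6, so H9-C9 breaks and H9-C6 forms. H8 leaves O8 for O1, so O8-H8 breaks and H8-O1 forms. Two bonds form and two break. C9-O8 gains double-bond character and C6-O1 drops to a single bond. The products are `[CH2:9]=[O:8]`, with C9 double-bonded to O8, and `C[C@H:6]([OH:1])COC(C)(C)C`, a secondary alcohol in which C6 carries the former H9 and O1 carries the former H8.

What follows is electronic energy at B3LYP-D3(BJ)/def2-SVP in the gas phase wherever nothing else is named, with each barrier counted from the complex of the two partners. Bond orders are Wiberg bond orders in the IAO basis. On the path itself, the atoms to look at are H9 and H8. In the calculation, at 5% of the stretch of the path in which the bonds change the electronic energy at B3LYP-D3(BJ)/def2-SVP in the gas phase is 13.9 kcal/mol above the complex of the two partners, with H9-C6 at 1.87 Å (bond order 0.05), H8-O1 at 1.56 Å (0.13), H9-C9 at 1.11 Å (0.90), O8-H8 at 0.98 Å (0.75).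

Where does the transition state lie? The transition state lies at 41% of the stretch of the path in which the bonds change.

How much of their change in bond order have the four forming and breaking bonds made there? The four forming and breaking bonds have made 51% of their change in bond order at the transition state, on average: by that measure (under 40% early, over 60% late) it is central; where it lies on the way, in per cent of the stretch, is another measure.

And the two bonds at H9, at the transition state? At the transition state, H9-C9 and H9-C6 are about equally far along.

And the two bonds at H8? At the transition state, H8-O1 and O8-H8 are about equally far along.

How high does the transition state stand? In the calculation the step has a barrier of 34.3 kcal/mol in electronic energy above the complex of the two partners at B3LYP-D3(BJ)/def2-SVP in the gas phase. Beside it stands a barrier of 38.9 kcal/mol in electronic energy above the complex of the two partners at ωB97M-V/def2-TZVP//B3LYP-D3(BJ)/def2-SVP in the gas phase.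

The path has a single stage.

Do H8-O1 and H9-C6 change together or one after the other? Along the path H8-O1 and H9-C6 change together.

Back to H9 and H8, now on the product side of the transition state. Then at 98% of the stretch of the path in which the bonds change the electronic energy at B3LYP-D3(BJ)/def2-SVP in the gas phase is 18.9 kcal/mol above the complex of the two partners, with H9-C6 at 1.11 Å (bond order 0.86), H8-O1 at 0.98 Å (0.80), H9-C9 at 1.87 Å (0.07), O8-H8 at 1.80 Å (0.07).

The point at 98% of that stretch is not the path's end: its energy stands 7.7 kcal/mol above the minimum at the product end of the path. The computed path has a reaction energy of 11.2 kcal/mol in electronic energy between the minima at the two ends of the path at B3LYP-D3(BJ)/def2-SVP in the gas phase.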